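On seeing `N/[C:7](O[CH:3]=[O:1])=[CH:5]\O` and `N[C@:7]12O[C@H:3]1[O:1][C@@H:5]2O`, the forecaster thought of an intramolecular two-plus-two addition of the alkene across the formyl carbonyl. I want the reasoning down in my own words before I look at any number.

What the drawings give. C7 bears the amino group and the ester oxygen. That same oxygen is bonded to C3. C5 bears the hydroxyl group. In this step C7-C3 forms and C5-O1 forms. C7-C5 drops to a single bond, and C3-O1 drops to a single bond. The product has a three-membered ring (C7, the ester oxygen, C3) that shares the C7-C3 edge with a four-membered ring (C7, C3, O1, C5).

The forecaster reasoned that so small a fused cage should be costly to build and that the reaction should therefore run endothermic. It argued that a thermal closure of this kind should find poor orbital overlap along both new bonds. The forecaster judged the polarities to be mismatched, since the groups on C7 would push electron density toward C5 while C5 would have to bond to the carbonyl oxygen. It concluded that no charge-separated shortcut would be open to the molecule. From all this it expected a high barrier. The forecaster inferred from the endothermic course that the saddle point should look like the product. It also thought that the one-atom link between C7 and C3 should keep that pair of atoms close.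

Now to what the calculation has. The reacting atoms C7, C3, O1 and C5 form a ring of four atoms at the transition state, and the path has a single stage. The saddle point carries a single imaginary frequency of 873i cm-1.

Geometry comes next, bond by bond. The optimised structure has C7-C3 at 1.58 Å at the transition state. The forecast of 2.10 Å for C7-C3 was 0.52 Å too long. For reference I note C7-C3 at 1.45 Å at the product end of the path. The other new bond shows up as C5-O1 at 2.21 Å at the transition state. On that distance, the forecast of 2.05 Å for C5-O1 was 0.16 Å too short. The finished bond is C5-O1 at 1.46 Å at the product end of the path.

The climb itself. A note on conventions for my later self: barriers are counted from the minimum at the reactant end of the path; unless something else is named they are given in electronic energy, in the gas phase, at ωB97M-V/def2-TZVP//B3LYP-D3(BJ)/def2-SVP. The computed path passes over a barrier of 65.0 kcal/mol in electronic energy above the minimum at the reactant end of the path at ωB97M-V/def2-TZVP//B3LYP-D3(BJ)/def2-SVP in the gas phase. The blind forecast of 55.0 kcal/mol for the barrier in electronic energy above the minimum at the reactant end of the path at ωB97M-V/def2-TZVP//B3LYP-D3(BJ)/def2-SVP in the gas phase was 10.0 kcal/mol too low. The same path comes with a reaction energy of 30.3 kcal/mol in electronic energy between the minima at the two ends of the path at ωB97M-V/def2-TZVP//B3LYP-D3(BJ)/def2-SVP in the gas phase.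

How far have the bonds come at the top? One more convention: the bond orders are of Wiberg's kind, in the IAO basis and the charges are IAO charges, at B3LYP-D3(BJ)/def2-SVP. By this count C7-C3 has made 71% of its change in bond order at the transition state, and C5-O1 has made 24% of its change in bond order. On average the two forming bonds stand at 47% of their change in bond order. As for where the saddle point sits along the path, the blind forecast that the transition state would be late does not hold: the transition state is central.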